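`C[N:6]=[N+:8]=[N-:2].CC(=O)c1ccc([C:1]#[CH:4])cc1`

Ring before anything else. The atoms in which the bonds change are N6, N8, N2, C1 and C4, and at the transition state they form a ring of five. Three of them are the azide chain: N6 carries the methyl group, N8 stands in the middle, and N2 is the terminal nitrogen. The other two are the alkyne carbons: C4 carries the hydrogen, and C1 carries the benzene ring. That benzene ring holds the acetyl group para to C1.

The reaction as drawn is `C[N:6]=[N+:8]=[N-:2].CC(=O)c1ccc([C:1]#[CH:4])cc1>>CC(=O)c1ccc(-[c:1]2[n:2][n:8][n:6](C)[cH:4]2)cc1`.

The step drawn here, read from left to right, is a 1,3-dipolar cycloaddition of an azide to an alkyne.

Reading the labels across the arrow: two bonds form, N6-C4 and N2-C1. No bond breaks. N6 keeps its methyl group, C1 keeps the benzene ring, and C4 keeps its hydrogen. Going round the ring of the drawn product, the atoms run C1, N2, N8, N6, C4, then back to C1. N8 gains no new partner, so it stays bonded to N6 and N2 alone. Neither the methyl carbon nor the acetyl group carries a label, and I can leave both aside in these notes.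

Bookkeeping for everything below: energies are given in electronic energy at B3LYP-D3(BJ)/def2-SVP in the gas phase and a barrier is counted from the complex of the two partners, unless something else is named. Also, the bond orders are of Wiberg's kind, in the IAO basis and the charges are IAO charges.

The bonds to watch on the way are N6-C4 and N2-C1. Once 26% of the stretch of the path in which the bonds change lies behind, the electronic energy at B3LYP-D3(BJ)/def2-SVP in the gas phase has come to 19.6 kcal/mol above the complex of the two partners; N6-C4 measures 2.16 Å (bond order 0.26), N2-C1 measures 2.33 Å (0.21).

Where does the transition state lie in that stretch? 29% of the stretch of the path in which the bonds change lies before the transition state.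

How high is it? The climb comes out as a barrier of 19.7 kcal/mol in electronic energy above the complex of the two partners at B3LYP-D3(BJ)/def2-SVP in the gas phase. Beside it stands a barrier of 23.6 kcal/mol in electronic energy above the complex of the two partners at ωB97M-V/def2-TZVP//B3LYP-D3(BJ)/def2-SVP in the gas phase.

How far have the two forming bonds come at that saddle point? Early or late is judged here by the bond orders: on average the two forming bonds have come 21% of their way at the transition state (early under 40%, late over 60%), which makes it early; the place on the way, in per cent of the stretch, is a second measure.

The path has a single stage.

Now back to the same four atoms, N6 with C4 and N2 with C1, on the far side of the saddle point. Once 96% of the stretch of the path in which the bonds change lies behind, the electronic energy at B3LYP-D3(BJ)/def2-SVP in the gas phase has come to 51.0 kcal/mol below the complex of the two partners; N6-C4 measures 1.43 Å (bond order 1.19), N2-C1 measures 1.48 Å (1.19).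

At 96% of that stretch the path is not yet at its end: the energy there lies 20.4 kcal/mol above the minimum at the product end of the path. The calculation gives a reaction energy of -71.4 kcal/mol in electronic energy between the minima at the two ends of the path at B3LYP-D3(BJ)/def2-SVP in the gas phase.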